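`C/[CH:4]=[CH:2]/Cl.C[C:10](=[O:5])[O:7][OH:3]`

The bonds to make are C4-O3, C2-O3 and H3-O5, and the bonds to break are O3-H3 and O3-O7, with every heavy atom of these bonds labelled here: `C/[CH:4]=[CH:2]/Cl.C[C:10](=[O:5])[O:7][OH:3]>>C[C@H:4]1[C@H:2](Cl)[O:3]1.C[C:10]([OH:5])=[O:7]`. The step drawn here, read from left to right, is an epoxidation of an alkene by a peracid (the Prilezhaev reaction). On the left stand the alkene `C/[CH:4]=[CH:2]/Cl` and peracetic acid `C[C:10](=[O:5])[O:7][OH:3]`. In the alkene, C4 carries a methyl group and one hydrogen, C2 carries a chlorine atom and one hydrogen, and the methyl group and the chlorine are drawn trans across the double bond. In the peracid, a chain runs from the carbonyl carbon C10 through O7 to O3, and O3 ends in H3, while O5 is the carbonyl oxygen. On the right stand the epoxide `C[C@@H:4]1[O:3][C@H:2]1Cl` and acetic acid `C[C:10](=[O:7])[OH:5]`. The epoxide is a three-membered ring of one oxygen and two carbons. C4-C2 drops to a single bond. H3 passes to O5, C10-O5 drops to a single bond and O7-C10 rises to a double bond, which leaves O5 as the hydroxyl oxygen of acetic acid and O7 as its carbonyl oxygen. Electronic energies in the gas phase are used throughout; reaction energies are differences between the separate, relaxed molecules of the two sides; one set of geometries, optimised at B3LYP-D3(BJ)/def2-SVP, serves both levels. This step's reaction energy reads -49.7 kcal/mol at B3LYP-D3(BJ)/def2-SVP and -47.2 kcal/mol at B3LYP-D3(BJ)/def2-TZVP: a shift of +2.5 kcal/mol. For this class (503 counted steps), the shift has its median at +2.8 kcal/mol; +2.3 kcal/mol to +3.4 kcal/mol holds eight of ten; this step is among those counted and lies inside that span. For a further step in this class, the reaction energy at B3LYP-D3(BJ)/def2-TZVP is estimated as the one at B3LYP-D3(BJ)/def2-SVP plus 2.8 kcal/mol; the margin is 0.6 kcal/mol (how far the span above reaches from its median); it is the shift's spread that the margin measures: how near either level comes to the true value is another matter. Worked on this step, -49.7 kcal/mol plus 2.8 kcal/mol makes -46.9 kcal/mol; at B3LYP-D3(BJ)/def2-TZVP the calculation gives -47.2 kcal/mol, a gap of 0.3 kcal/mol, inside the margin.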